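I start from the reactant, `CC(C)(C)/[CH:3]=[CH:6]/[O:5][CH2:8]/[CH:1]=[CH:9]/C`. It is an ether with an alkene on each side of O5. On one side O5 is bonded directly to C6, and C6 is double-bonded to C3. C3 carries the tert-butyl group. On the other side O5 is bonded to the methylene carbon C8. C8 is joined to C1, and C1 is double-bonded to C9. C9 carries a methyl group.

Now the product, `CC(C)(C)[C@@H:3]([C@H:9](C)[CH:1]=[CH2:8])[CH:6]=[O:5]`. I compare atom by atom. C3-C9 forms. O5-C8 breaks. C6-O5 rises to a double bond, so C6 ends as an aldehyde carbon. C8-C1 rises to a double bond, so C8 ends as a terminal methylene. C3-C6 drops to a single bond. C1-C9 drops to a single bond. C3 and C9 both become stereocentres, and they sit next to each other, one with the tert-butyl group and one with the methyl group.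

I count the reacting atoms: C3, C6, O5, C8, C1, C9. At the transition state they form a ring of six atoms, and the calculation has it as a chair.

What is open? Do the two sigma bonds change together or one after the other? Where on the path does the transition state lie? How high is the barrier?

I need conventions before I look at any number. For the bonds, by bond order is meant the Wiberg bond order in the IAO basis. For the energies, barriers are counted from the minimum at the reactant end of the path; unless something else is named they are given in electronic energy, in the gas phase, at B3LYP-D3(BJ)/def2-SVP.

I walk the path from the reactant end. At the start of the stretch I look at two things: the gap between the carbon with the tert-butyl group and the carbon with the methyl group, and the ether bond to the methylene. In the calculation, at 2% of the stretch of the path in which the bonds change the electronic energy at B3LYP-D3(BJ)/def2-SVP in the gas phase is 13.9 kcal/mol above the minimum at the reactant end of the path, with C3-C9 at 2.72 Å (bond order 0.04), O5-C8 at 1.48 Å (0.87).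

Next I want the top. The transition state comes at 42% of the stretch of the path in which the bonds change. The computed climb is a barrier in electronic energy above the minimum at the reactant end of the path at B3LYP-D3(BJ)/def2-SVP in the gas phase that comes to 28.7 kcal/mol. On the same geometries the second level yields a barrier in electronic energy above the minimum at the reactant end of the path at ωB97M-V/def2-TZVP//B3LYP-D3(BJ)/def2-SVP in the gas phase that comes to 34.8 kcal/mol.

I move on past the saddle point and look at the same two contacts again. How does the carbon-carbon contact stand against the carbon-oxygen contact there? The path shows that at 51% of the stretch of the path in which the bonds change the electronic energy at B3LYP-D3(BJ)/def2-SVP in the gas phase is 27.8 kcal/mol above the minimum at the reactant end of the path, with C3-C9 at 2.32 Å (bond order 0.44), O5-C8 at 2.13 Å (0.24).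

One question is left, the sequence of the two sigma bonds. I take each bond's own marker. O5-C8 reaches half of its change at 33% of the stretch of the path in which the bonds change. C3-C9 reaches half of its change at 55% of that stretch. As for the sequence, along the path O5-C8 changes before C3-C9.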